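Student: Which bonds have to be made and broken in `C/[CH:9]=[N+:2](/C)[O-:3].C[CH:1]=[S:7]>>C[C@H:9]1[N:2](C)[O:3][C@@H:1](C)[S:7]1`?

Tutor: The new bonds on the product side are C9-S7 and O3-C1. The double bond C9-N2 drops to a single bond, and the double bond S7-C1 drops to a single bond as well. The step drawn here, read from left to right, is a 1,3-dipolar cycloaddition of a nitrone to a thiocarbonyl group. The nitrone is `C/[CH:9]=[N+:2](/C)[O-:3]`, with C9 as its carbon end and O3 as its oxygen end. A methyl group and a hydrogen sit on C9, O3 carries the negative formal charge, and N2, the atom between those two ends, carries the positive one. The thiocarbonyl partner is `C[CH:1]=[S:7]`, with a methyl group and a hydrogen on C1 and no substituent on S7. The product is one molecule, `C[C@H:9]1[N:2](C)[O:3][C@@H:1](C)[S:7]1`, a five-membered ring made up of three nitrone atoms, C9, N2 and O3, and two atoms of the partner, C1 and S7. N2 and O3 carry no formal charge there, and C9 and C1 are both drawn as stereocentres.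

Each reaction energy is the difference between the separate, relaxed molecules of the two sides: what the product side has, less what the reactant side has; the class is one in which two molecules become one; energies, geometries and harmonic frequencies alike come from B3LYP-D3(BJ)/def2-SVP, gas phase. This step has an electronic reaction energy of -29.3 kcal/mol; with zero-point energy it stands at -25.3 kcal/mol: a correction of +4.0 kcal/mol. The correction is a change in zero-point energy, the energy that every vibration keeps even at absolute zero: where two molecules join, part of their translation and rotation turns into new vibrations, which add to the product side's zero-point energy. Class aside, over 22,029 computed steps in which two molecules become one, none larger than 28 non-hydrogen atoms, the median correction is +4.5 kcal/mol, four in five from +3.4 kcal/mol to +5.6 kcal/mol; without a class to go by, the estimate is the electronic reaction energy plus 4.5 kcal/mol, give or take 1.1 kcal/mol. That margin comes from the classes counted, most of them cycloadditions, and holds less often outside them. The 40 steps counted for this class have their median correction at +3.5 kcal/mol, and four in five of the corrections lie between +2.9 kcal/mol and +4.0 kcal/mol; this step lies at the upper end of that range. On a further step of the class the estimate of the reaction energy with zero-point energy is its electronic reaction energy plus 3.5 kcal/mol, give or take 0.6 kcal/mol, as far as that range reaches from the median; neither margin says how accurate a reaction energy is at this level: each measures the spread of the correction. On this step, by the count of molecules alone, -29.3 kcal/mol plus 4.5 kcal/mol gives -24.8 kcal/mol, 0.5 kcal/mol from the computed -25.3 kcal/mol: inside the count's margin of 1.1 kcal/mol. With the class known, -29.3 kcal/mol plus 3.5 kcal/mol comes to -25.8 kcal/mol, which leaves 0.5 kcal/mol to the computed -25.3 kcal/mol, inside the class's margin of 0.6 kcal/mol; on this step neither rule is the closer.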